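How far can the median of a class of reactions stand in for the barrier of one reaction that belongs to it? One case, taken from its drawings onward, gives a way to ask.

What does the case look like? The reactant is `C[C:8](=O)[N:4](C)N[C:2](O)=[O:5]`, an open chain in which N4 carries a methyl group and the acetyl carbon C8, while the neighbouring nitrogen carries the carbamic acid carbon C2 with its doubly bonded O5. The product is `C[C:8](=O)[O:5][C:2]1(O)N[N:4]1C`. Here C2, N4 and the other nitrogen make a ring of three atoms, and the acetyl group now hangs on O5.

Which bonds have to change to get from one drawing to the other? N4-C2 forms and closes the small ring. C8-O5 forms, which puts the acetyl group on oxygen. N4-C8 breaks, which takes it off nitrogen. C2-O5 drops to a single bond. The four reacting atoms N4, C2, O5 and C8 form a ring of four atoms at the transition state.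

To which class does such a change belong, and over which reactions is it counted? The class is defined by the bonds that form, break and change their bond order (N4-C2 and C8-O5 form, N4-C8 breaks, and C2-O5 changes its bond order), by one reactant molecule and by the RGD1 data set, computed anew at B3LYP-D3(BJ)/def2-SVP; nothing else is shared by rule. The numbers of the class are counted over the 33 reactions of this class from the RGD1 data set that we have computed anew, each with a path of our own that joins its two ends.

Before an energy is named, its meaning has to be fixed: what follows is electronic energy at ωB97M-V/def2-TZVP on geometries from B3LYP-D3(BJ)/def2-SVP in the gas phase wherever nothing else is named, with each barrier counted from the minimum at the reactant end of the path.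

How close does the card come when it is tried on its own members? That test yields a mean absolute error of 6.2 kcal/mol for the card's own estimate of the barrier in electronic energy (the median of the other members), each member left out in turn.

Where does the anchor itself lie? The counted reactions have a median barrier of the class of 67.8 kcal/mol in electronic energy above the minimum at the reactant end of the path. Toward the bottom of the spread stands a 10th-percentile barrier of the class of 59.5 kcal/mol.

What does the card say for the reaction at hand? Here the class card's estimate of 67.7 kcal/mol for the barrier in electronic energy above the minimum at the reactant end of the path at ωB97M-V/def2-TZVP//B3LYP-D3(BJ)/def2-SVP in the gas phase, made without this reaction, came out 1.8 kcal/mol too low.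

And what does the saddle point of this reaction cost in its own right? The optimised path has a barrier of 69.5 kcal/mol in electronic energy above the minimum at the reactant end of the path at ωB97M-V/def2-TZVP//B3LYP-D3(BJ)/def2-SVP in the gas phase. From one end of that path to the other the calculation finds a reaction energy of 43.0 kcal/mol in electronic energy between the minima at the two ends of the path at ωB97M-V/def2-TZVP//B3LYP-D3(BJ)/def2-SVP in the gas phase.

Can the same card be asked about geometry? The card's spread runs from a 10th-percentile N4-C2 length of 1.45 Å at the transition states of the class to a 90th-percentile N4-C2 length of 1.60 Å. Beside these the card has a median N4-C8 length of 1.72 Å and a 90th-percentile N4-C8 length of 1.91 Å.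

How do the card's lengths stand for this reaction, bond by bond? To begin, the class card's estimate of 1.49 Å for N4-C2 at the transition state, made without this reaction, came out exactly right. Next, the class card's estimate of 1.82 Å for C8-O5 at the transition state, made without this reaction, came out 0.02 Å too long. Then, the class card's estimate of 1.72 Å for N4-C8 at the transition state, made without this reaction, came out 0.07 Å too short. The saddle point itself shows lengths of 1.49 Å for N4-C2 and 1.80 Å for C8-O5 and 1.79 Å for N4-C8 at the transition state.

How far have the bonds come at that point? As a yardstick, the bond orders are of Wiberg's kind, in the IAO basis, at B3LYP-D3(BJ)/def2-SVP. Along the path, the transition state is central. Of the two new bonds, at the transition state, N4-C2 is further along than C8-O5. As for the two bonds at N4, at the transition state, N4-C8 is less advanced than N4-C2.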